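`C/[CH:4]=[CH:9]/[CH:3]=[CH:7]/Cl.N#C[C:8]#[CH:2]>>C[C@@H:4]1[CH:9]=[CH:3][C@H:7](Cl)[C:8](C#N)=[CH:2]1`

`CO/[CH:7]=[CH:3]/[CH:9]=[CH:4]/C.N#C[C:8]#[CH:2]>>CO[C@@H:7]1[CH:3]=[CH:9][C@H:4](C)[CH:2]=[C:8]1C#N`

Each of the two reactions drawn here, read from left to right, is a Diels-Alder reaction with an alkyne as the dienophile.

The single change between the two structures is the group on C7: a chlorine atom in the chloro member, a methoxy group in the methoxy member. Each diene is a chain of four carbon atoms, C4, C9, C3 and C7, with double bonds drawn at C4-C9 and C3-C7 and a methyl group on C4. The dienophile, identical in both members, is an alkyne with its triple bond at C2-C8, a cyano group on C8 and a hydrogen on C2. In both reactions two bonds form, C4-C2 and C7-C8, and no bond breaks. C4-C9 drops to a single bond, as does C3-C7, while C9-C3 rises to a double bond and C2-C8 passes from a triple to a double bond. The changed group stands on C7, an atom that gains a bond in the reaction. Each product is a ring of six carbon atoms, C2, C4, C9, C3, C7 and C8, with double bonds at C9-C3 and C2-C8 and with C4 and C7 as its two saturated ring carbons.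

The numbers compared are electronic energies in the gas phase; two barriers that lie 1.0 kcal/mol or less apart count as too close to call; each structure is the one optimised at B3LYP-D3(BJ)/def2-SVP, whatever the level of its energy; a barrier means, for both members, the height above the separated molecules. The chloro member comes to a barrier of 13.1 kcal/mol at B3LYP-D3(BJ)/def2-SVP, the methoxy member to one of 9.3 kcal/mol; the methoxy member's is the lower by 3.8 kcal/mol. At ωB97M-V/def2-TZVP one finds a barrier of 20.3 kcal/mol for the chloro member and of 16.7 kcal/mol for the methoxy member, a gap of 3.6 kcal/mol with the methoxy member as the lower. Between B3LYP-D3(BJ)/def2-SVP and ωB97M-V/def2-TZVP the two barriers move by +7.2 kcal/mol (the chloro member) and +7.4 kcal/mol (the methoxy member); the gap between the two, counted as the methoxy member's barrier less the chloro member's, changes from -3.8 kcal/mol to -3.6 kcal/mol, by 0.2 kcal/mol. With 67 pairs of 89 reactions of this class counted, the sizes of the moves have these medians: 5.5 kcal/mol for a barrier, 0.5 kcal/mol for a gap; for eight of ten gaps the move is 0.9 kcal/mol or less; among the 44 pairs with a called gap at B3LYP-D3(BJ)/def2-SVP the order is the same at ωB97M-V/def2-TZVP for 39, the other way round for 1 and too close to call for 4; this pair is among those counted. Should a further pair of this class come up, the gap at B3LYP-D3(BJ)/def2-SVP carries over to ωB97M-V/def2-TZVP as it is, within 0.9 kcal/mol in eight cases of ten; a single barrier is another matter: its median move, 5.5 kcal/mol, is at least twice the gap's, 0.5 kcal/mol; the 0.9 kcal/mol comes from the spread of the gaps' moves and holds nothing of the error of either level. This pair's gap moves by 0.2 kcal/mol, within the 0.9 kcal/mol that eight of ten keep; the pair's order holds: the methoxy member has the lower barrier at B3LYP-D3(BJ)/def2-SVP and at ωB97M-V/def2-TZVP.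

How often such an estimate holds was counted on some computed cases of the class; for further cases it may hold less often.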